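Two bonds have to be made here, and I read them off the drawn step: `[CH:1]#[N+:8][S-:3].CN(c1ccccc1)[C:6]#[N:7]>>CN(c1ccccc1)[c:6]1[s:3][n:8][cH:1][n:7]1`. C1-N7 forms and S3-C6 forms. Nothing on the drawing comes apart. C1-N8 and N7-C6 are drawn triple on the left, and on the right both stand in the ring. C6 keeps its nitrogen with the methyl and phenyl groups. The product has a five-membered ring.

The step drawn here, read from left to right, is a 1,3-dipolar cycloaddition of a nitrile sulfide to a nitrile.

Now I fix my footing. The saddle point and the minima on both sides were optimised at B3LYP-D3(BJ)/def2-SVP, and every other level I use is a single point on those geometries. I have three questions. How high is the barrier at the geometry's own level? What does each other level give for this saddle point? How far does each one sit from the geometry's own number?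

Unless something else is named, an energy here is an electronic energy at B3LYP-D3(BJ)/def2-SVP in the gas phase, and a barrier is counted from the separated molecules. I start at the geometry's own level, where the calculation finds a 5.3 kcal/mol barrier in electronic energy above the separated molecules at B3LYP-D3(BJ)/def2-SVP in the gas phase. Now I go through the single points, one level at a time. The first of them gives an 11.8 kcal/mol barrier in electronic energy above the separated molecules at B3LYP/6-31G(d)//B3LYP-D3(BJ)/def2-SVP in the gas phase. I hold that basis set and change the name in front, and next comes a 9.4 kcal/mol barrier in electronic energy above the separated molecules at M06-2X/6-31G(d)//B3LYP-D3(BJ)/def2-SVP in the gas phase. Changing only the basis set from there, I get an 11.2 kcal/mol barrier in electronic energy above the separated molecules at M06-2X/def2-TZVP//B3LYP-D3(BJ)/def2-SVP in the gas phase. The last level on my way has a 4.6 kcal/mol barrier in electronic energy above the separated molecules at PBE0-D3(BJ)/def2-SVP//B3LYP-D3(BJ)/def2-SVP in the gas phase.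

What about the product side? I keep the order and start again at the geometry's own level, which has a -61.4 kcal/mol reaction energy in electronic energy between the separate, relaxed molecules of the two sides at B3LYP-D3(BJ)/def2-SVP in the gas phase. The first single point has a -55.2 kcal/mol reaction energy in electronic energy between the separate, relaxed molecules of the two sides at B3LYP/6-31G(d)//B3LYP-D3(BJ)/def2-SVP in the gas phase. Its neighbour with the same basis set has a -63.0 kcal/mol reaction energy in electronic energy between the separate, relaxed molecules of the two sides at M06-2X/6-31G(d)//B3LYP-D3(BJ)/def2-SVP in the gas phase. The change of basis set brings a -60.3 kcal/mol reaction energy in electronic energy between the separate, relaxed molecules of the two sides at M06-2X/def2-TZVP//B3LYP-D3(BJ)/def2-SVP in the gas phase. I close this round with a -71.6 kcal/mol reaction energy in electronic energy between the separate, relaxed molecules of the two sides at PBE0-D3(BJ)/def2-SVP//B3LYP-D3(BJ)/def2-SVP in the gas phase.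

Now I set each barrier against the geometry's own number, in that order. I take the first single point: in electronic energy in the gas phase, the change from B3LYP-D3(BJ)/def2-SVP to B3LYP/6-31G(d)//B3LYP-D3(BJ)/def2-SVP raises the barrier, counted from the separated molecules, by 6.5 kcal/mol. For its neighbour, in electronic energy in the gas phase, the change from B3LYP-D3(BJ)/def2-SVP to M06-2X/6-31G(d)//B3LYP-D3(BJ)/def2-SVP raises the barrier, counted from the separated molecules, by 4.1 kcal/mol. With the change of basis set, in electronic energy in the gas phase, the change from B3LYP-D3(BJ)/def2-SVP to M06-2X/def2-TZVP//B3LYP-D3(BJ)/def2-SVP raises the barrier, counted from the separated molecules, by 5.9 kcal/mol. That leaves one level, and in electronic energy in the gas phase, the change from B3LYP-D3(BJ)/def2-SVP to PBE0-D3(BJ)/def2-SVP//B3LYP-D3(BJ)/def2-SVP moves the barrier, counted from the separated molecules, by 0.7 kcal/mol, which counts as about the same.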